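A: Here is the step as drawn: `CO[C:7]1=[C:8](C)[C@H:1]2CC[C@@H:5]1[C:2]2=[O:3]>>CO[C:7]1=[CH:5]CC[CH:1]=[C:8]1C.[C-:2]#[O+:3]`. A methoxy group sits on C7 and a methyl group on C8, and these two carbons carry the one carbon-carbon double bond of the reactant.

B: What stands next to them?

A: C8 is bonded to the bridgehead C1, and C7 to the bridgehead C5. Each bridgehead carries one hydrogen and one methylene group, and the two methylene groups are bonded to each other. The carbonyl carbon C2 joins C1 and C5 as a one-atom bridge, and O3 is its oxygen.

B: Which rings does that give?

A: Leave out C2, and C1, C8, C7, C5 and the two methylene carbons form a six-membered ring. C2 spans that ring, so the reactant is bicyclic, and each path from C1 to C5 through C2 closes a five-membered ring.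

B: And on the right of the arrow?

A: Two species stand there: `CO[C:7]1=[CH:5]CC[CH:1]=[C:8]1C` and carbon monoxide, `[C-:2]#[O+:3]`. The six-membered ring survives, with the methoxy group on C7 and the methyl group on C8. C2 and O3 leave as one molecule.

B: What does that demand of the bonds to C2?

A: C1-C2 breaks and C5-C2 breaks, and C2 keeps O3 as its only partner.

B: Does any hydrogen change place?

A: No. C1 and C5 each keep their hydrogen, and the methylene groups stay as drawn. In the product, C7 is doubly bonded to C5 and C8 is doubly bonded to C1, so both substituents still stand on alkene carbons.

B: No structure was relaxed in a solvent: each number there rests on single points at the gas-phase geometries and is set against the gas phase; energies are electronic, at B3LYP-D3(BJ)/def2-SVP, the barrier counted from the minimum at the reactant end of the path; 0.5 kcal/mol or less counts as about the same.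

A: The calculation finds a barrier of 33.6 kcal/mol in the gas phase.

B: The conductor-like model raises the barrier by 1.9 kcal/mol in acetonitrile and raises it by 1.0 kcal/mol in toluene.

A: SMD raises the barrier by 2.7 kcal/mol in acetonitrile and raises it by 1.9 kcal/mol in toluene.

B: For toluene SMD leaves the barrier 0.9 kcal/mol above the conductor-like model's, the larger of the two gaps between the models.

A: The charges are IAO charges.

B: The labelled atoms are the bridgeheads C1 and C5, the alkene carbons C7 and C8, the carbonyl carbon C2 and its oxygen O3: C1-C2 and C5-C2 break, C1-C8 and C7-C5 rise to double bonds, C8-C7 drops to a single bond and C2-O3 rises to a triple bond.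

A: At the transition state the labelled atoms bear 0.37 e less charge, signs aside, than at the reactant end of the path.

B: Of every 100 steps computed alike whose labelled atoms bear over 0.10 e less charge, signs aside, at the transition state, acetonitrile in the conductor-like model lowers the barrier in 31, leaves it about the same in 36 and raises it in 33: this step is one of the 33 with the higher barrier; in SMD acetonitrile raises this step's barrier.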